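In `C/[N:5]=[N+:2](\C)[N-:1]C(=O)C(F)(F)F` a trifluoroacetyl group sits on N1, and methyl groups sit on N2 and N5. In `CO[C:7]#[C:9]C` a methoxy group sits on C7 and a methyl group on C9. The reaction as drawn joins these two molecules: `C/[N:5]=[N+:2](\C)[N-:1]C(=O)C(F)(F)F.CO[C:7]#[C:9]C>>CO[C:7]1=[C:9](C)[N:1](C(=O)C(F)(F)F)[N:2](C)[N:5]1C`. The step drawn here, read from left to right, is a 1,3-dipolar cycloaddition of an azimine to an alkyne. Two bonds form, N5-C7 and N1-C9. The product as drawn holds a ring of five atoms. In that ring the link between the two alkyne carbons, C7-C9, is drawn as a double bond, where the reactant has a triple bond, and N2-N5 drops from a double bond to a single bond.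

The forecaster reasoned that the trifluoroacetyl group on N1 should pull electron density from the dipole and that the methoxy group on C7 should push density onto C9. It thought the dipole cheap to bend into the transition state, and it reasoned that good orbital matching should keep the barrier low. For the reaction energy, the forecaster reasoned that two strong nitrogen-carbon sigma bonds would be gained at the price of a carbon-carbon pi bond and the weak pi system of the dipole. It expected adjacent nitrogen lone pairs in the ring to cost something, and it judged the step exothermic all the same.

Throughout, barriers are counted from the separated molecules; unless something else is named they are given in electronic energy, in the gas phase, at ωB97M-V/def2-TZVP//B3LYP-D3(BJ)/def2-SVP. The calculation arrives at a barrier in electronic energy above the separated molecules at ωB97M-V/def2-TZVP//B3LYP-D3(BJ)/def2-SVP in the gas phase that comes to 12.9 kcal/mol. Concerning the climb, the blind forecast of 12.0 kcal/mol for the barrier in electronic energy above the separated molecules at ωB97M-V/def2-TZVP//B3LYP-D3(BJ)/def2-SVP in the gas phase was 0.9 kcal/mol too low, which counts as a hit.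

Zero-point energy is the vibrational energy that a molecule keeps even in its lowest vibrational state. With that term included, the saddle point stands at a barrier in electronic energy with zero-point energy above the separated molecules at ωB97M-V/def2-TZVP//B3LYP-D3(BJ)/def2-SVP in the gas phase that comes to 13.9 kcal/mol. Enthalpy comes next, with a barrier in enthalpy above the separated molecules at ωB97M-V/def2-TZVP//B3LYP-D3(BJ)/def2-SVP in the gas phase that comes to 13.2 kcal/mol. Going from electronic energy to enthalpy at B3LYP-D3(BJ)/def2-SVP in the gas phase moves the barrier, counted from the separated molecules, by 0.3 kcal/mol, which counts as about the same. The step to free energy brings a barrier in free energy (harmonic, 1 atm) above the separated molecules at ωB97M-V/def2-TZVP//B3LYP-D3(BJ)/def2-SVP in the gas phase that comes to 29.0 kcal/mol. Going from electronic energy to free energy (harmonic, 1 atm) at B3LYP-D3(BJ)/def2-SVP in the gas phase raises the barrier, counted from the separated molecules, by 16.1 kcal/mol. Treating the low modes differently yields a barrier in free energy (low modes after Grimme, 1 atm) above the separated molecules at ωB97M-V/def2-TZVP//B3LYP-D3(BJ)/def2-SVP in the gas phase that comes to 28.7 kcal/mol. A change of standard state leads to a barrier in free energy (harmonic, 1 M) above the separated molecules at ωB97M-V/def2-TZVP//B3LYP-D3(BJ)/def2-SVP in the gas phase that comes to 27.1 kcal/mol. Both changes at once leave a barrier in free energy (low modes after Grimme, 1 M) above the separated molecules at ωB97M-V/def2-TZVP//B3LYP-D3(BJ)/def2-SVP in the gas phase that comes to 26.8 kcal/mol.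

The geometries can also stay fixed while the method changes. Keeping the structures of the saddle point and of the minima on both sides as B3LYP-D3(BJ)/def2-SVP gave them, the barrier in electronic energy above the separated molecules in the gas phase is 5.4 kcal/mol at B3LYP-D3(BJ)/def2-SVP, 15.3 kcal/mol at B3LYP/6-31G(d), 4.7 kcal/mol at B3LYP-D3(BJ)/6-31G(d), 11.6 kcal/mol at PBE0-D3(BJ)/def2-TZVP and 12.9 kcal/mol at ωB97M-V/def2-TZVP. Each alternative can be set against the level of the geometry. Going from B3LYP-D3(BJ)/def2-SVP to B3LYP/6-31G(d)//B3LYP-D3(BJ)/def2-SVP, in electronic energy in the gas phase, raises the barrier, counted from the separated molecules, by 9.9 kcal/mol. Going from B3LYP-D3(BJ)/def2-SVP to B3LYP-D3(BJ)/6-31G(d)//B3LYP-D3(BJ)/def2-SVP, in electronic energy in the gas phase, moves the barrier, counted from the separated molecules, by 0.7 kcal/mol, which counts as about the same. Going from B3LYP-D3(BJ)/def2-SVP to PBE0-D3(BJ)/def2-TZVP//B3LYP-D3(BJ)/def2-SVP, in electronic energy in the gas phase, raises the barrier, counted from the separated molecules, by 6.3 kcal/mol.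

The step leads on to the ring. The path ends on a reaction energy of -54.5 kcal/mol in electronic energy between the minima at the two ends of the path at B3LYP-D3(BJ)/def2-SVP in the gas phase. The same two ends show a reaction energy of -56.2 kcal/mol in electronic energy between the minima at the two ends of the path at ωB97M-V/def2-TZVP//B3LYP-D3(BJ)/def2-SVP in the gas phase. The separate molecules show a reaction energy of -69.8 kcal/mol in electronic energy between the separate, relaxed molecules of the two sides at ωB97M-V/def2-TZVP//B3LYP-D3(BJ)/def2-SVP in the gas phase. The blind forecast of -45.0 kcal/mol for the reaction energy in electronic energy between the separate, relaxed molecules of the two sides at ωB97M-V/def2-TZVP//B3LYP-D3(BJ)/def2-SVP in the gas phase was 24.8 kcal/mol too high.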